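Between `CC(=O)[CH:3]=[N+:9]=[N-:7]` and `CCO[CH:6]=[C:4](C)C`, two new bonds have to be made, each from an end of the unit C3, N9, N7 to an end of the double bond C4-C6. The ends of that unit are C3 and N7. C3-N9 drops to a single bond, and C4-C6 drops to a single bond. C3 carries the carbonyl group, C6 the ethoxy group and C4 two methyl groups. The ends can be paired in two ways, and either pairing closes a ring of five atoms. In one pairing, C3-C4 and N7-C6 form: path 4 runs `CC(=O)[CH:3]=[N+:9]=[N-:7].CCO[CH:6]=[C:4](C)C>>CCO[C@@H:6]1[N:7]=[N:9][C@H:3](C(C)=O)[C:4]1(C)C`, and path 3 runs `CC(=O)[CH:3]=[N+:9]=[N-:7].CCO[CH:6]=[C:4](C)C>>CCO[C@@H:6]1[N:7]=[N:9][C@@H:3](C(C)=O)[C:4]1(C)C`. In the other pairing, C3-C6 and N7-C4 form: path 2 runs `CC(=O)[CH:3]=[N+:9]=[N-:7].CCO[CH:6]=[C:4](C)C>>CCO[C@H:6]1[C@@H:3](C(C)=O)[N:9]=[N:7][C:4]1(C)C`, and path 1 runs `CC(=O)[CH:3]=[N+:9]=[N-:7].CCO[CH:6]=[C:4](C)C>>CCO[C@H:6]1[C@H:3](C(C)=O)[N:9]=[N:7][C:4]1(C)C`. The two paths of a pair make the same bonds and differ in the relative configuration of C3 and C6 in the product. Which pairing and which configuration come with which barrier? How far have the new bonds come at each transition state, and do the two bonds of a path keep pace?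

In all four transition states the reacting atoms form a ring of five atoms, and the carbonyl group on C3 is s-trans. For the progress of the bonds, by bond order is meant the Wiberg bond order in the IAO basis, at B3LYP-D3(BJ)/def2-SVP. Take the pairing with C3-C4 and N7-C6 in its two forms. Here C3-C4 has made 37% of its change in bond order at the transition state of path 4, and N7-C6 has made 37% of its change in bond order. In this structure C3-C4 and N7-C6 are about equally far along at the transition state of path 4, and the calculation assigns it a synchronicity of 1.00 at the transition state of path 4. Turning to path 3, C3-C4 has made 36% of its change in bond order at the transition state of path 3, and N7-C6 has made 34% of its change in bond order. Here too C3-C4 and N7-C6 are about equally far along at the transition state of path 3, and the optimised structure has a synchronicity of 0.97 at the transition state of path 3. In the other pairing, C3-C6 has made 34% of its change in bond order at the transition state of path 2, and N7-C4 has made 38% of its change in bond order. That structure has a synchronicity of 0.94 at the transition state of path 2. For path 1, C3-C6 has made 32% of its change in bond order at the transition state of path 1, and N7-C4 has made 37% of its change in bond order. Its saddle point has a synchronicity of 0.93 at the transition state of path 1. Where do these structures stand on their paths? In the calculation, the transition state is early in all four paths.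

Now the heights of the four saddle points. Throughout, unless something else is named, an energy here is an electronic energy at ωB97M-V/def2-TZVP on geometries from B3LYP-D3(BJ)/def2-SVP in the gas phase and a barrier is counted from the separated molecules. With that convention, in rising order of the barrier in electronic energy above the separated molecules at ωB97M-V/def2-TZVP//B3LYP-D3(BJ)/def2-SVP in the gas phase: path 2, 20.7 kcal/mol, and path 1, 20.9 kcal/mol, about the same; path 4, 22.4 kcal/mol; path 3, 23.8 kcal/mol. For the pairing with C3-C6 and N7-C4, the barrier in electronic energy above the separated molecules at ωB97M-V/def2-TZVP//B3LYP-D3(BJ)/def2-SVP in the gas phase of path 1 and that of path 2 lie 0.2 kcal/mol apart, which counts as about the same. Between these two, path 2 and path 1 lie too close to name a winner. Set against path 2, the barrier in electronic energy above the separated molecules at ωB97M-V/def2-TZVP//B3LYP-D3(BJ)/def2-SVP in the gas phase of path 4 lies 1.7 kcal/mol above that of path 2. Set against path 3, the barrier in electronic energy above the separated molecules at ωB97M-V/def2-TZVP//B3LYP-D3(BJ)/def2-SVP in the gas phase of path 2 lies 3.1 kcal/mol below that of path 3. The series as a whole shows a range of 3.1 kcal/mol between the lowest and the highest value of the barrier in electronic energy above the separated molecules at ωB97M-V/def2-TZVP//B3LYP-D3(BJ)/def2-SVP in the gas phase in the series.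

Now the reaction energies of the four ring closures. For the product of the pairing with C3-C4, the calculation gives a reaction energy on path 4 of -31.1 kcal/mol in electronic energy between the separate, relaxed molecules of the two sides at ωB97M-V/def2-TZVP//B3LYP-D3(BJ)/def2-SVP in the gas phase. Beside it stands a reaction energy on path 3 of -29.8 kcal/mol in electronic energy between the separate, relaxed molecules of the two sides at ωB97M-V/def2-TZVP//B3LYP-D3(BJ)/def2-SVP in the gas phase. The other pairing comes to a reaction energy on path 2 of -32.5 kcal/mol in electronic energy between the separate, relaxed molecules of the two sides at ωB97M-V/def2-TZVP//B3LYP-D3(BJ)/def2-SVP in the gas phase. Its partner has a reaction energy on path 1 of -31.8 kcal/mol in electronic energy between the separate, relaxed molecules of the two sides at ωB97M-V/def2-TZVP//B3LYP-D3(BJ)/def2-SVP in the gas phase. Does the reaction energy go along with the barrier here? Among the four paths, in every pair that differs in both, the lower barrier in electronic energy above the separated molecules at ωB97M-V/def2-TZVP//B3LYP-D3(BJ)/def2-SVP in the gas phase goes with the lower reaction energy between the separate, relaxed molecules of the two sides; in one further pair the barrier differs though the reaction energy does not.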